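Bonds to account for in `C[S@:3](=[O:2])[CH2:1][CH2:8]C(F)(F)F>>C[S:3][OH:2].FC(F)(F)[CH:8]=[CH2:1]`: H8-O2 is new, while H8-C8 and C1-S3 are gone.

The step drawn here, read from left to right, is a sulfoxide syn elimination.

The left side is a single molecule, the sulfoxide `C[S@:3](=[O:2])[CH2:1][CH2:8]C(F)(F)F`. S3 is its sulfur and the drawn stereocentre, O2 is its oxygen, and C1 is the methylene end of the chain attached to S3. C8 is the next carbon along that chain, a methylene bearing the trifluoromethyl group, and H8 is one of its two hydrogens. The right side is two molecules. One is methanesulfenic acid, `C[S:3][OH:2]`, where H8 is the hydrogen on O2. The other is trifluoropropene, `[CH2:1]=[CH:8]C(F)(F)F`, in which C8-C1 rises to a double bond and C1 is the terminal methylene carbon. The sulfur-oxygen bond is drawn double on the left and single on the right, and the stereocentre marked at S3 is gone from the drawing.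

Both reaction energies are differences between the separate, relaxed molecules of the two sides, product side less reactant side; throughout this class one molecule becomes two; the level is B3LYP-D3(BJ)/def2-SVP in the gas phase, for geometries and harmonic frequencies too; free energies are for ideal gases at 298.15 K, each species at 1 atm. In electronic energy the reaction energy is 14.9 kcal/mol, in free energy -0.1 kcal/mol: this step's correction comes to -15.0 kcal/mol. -12.7 kcal/mol is the entropy term by itself: splitting one molecule into two trades vibration for translation and rotation; the remaining -2.3 kcal/mol of the correction comes from zero-point energy and thermal enthalpy. Across all classes, over 8,144 computed steps in which one molecule becomes two (none larger than 24 non-hydrogen atoms), around a median of -15.1 kcal/mol, four in five of the corrections lie from -17.1 kcal/mol to -13.3 kcal/mol; where no class is known, take 15.1 kcal/mol off the electronic reaction energy and keep a margin of 2.0 kcal/mol. The margin is too narrow for some kinds of splitting, though, which take off about 18 kcal/mol. Within the class, over 93 counted steps, the correction has its median at -15.5 kcal/mol; -17.1 kcal/mol to -14.4 kcal/mol holds four of five; this step's own correction lies inside that range. With the class known, take 15.5 kcal/mol off a further step's electronic reaction energy to get the one in free energy, with a margin of 1.6 kcal/mol, as far as that range reaches from the median; it is the correction's spread that the margin measures: how accurate the reaction energy is at this level is another matter. This step by the coarser rule: -0.2 kcal/mol, against -0.1 kcal/mol from the calculation, a gap of 0.1 kcal/mol, inside that rule's margin of 2.0 kcal/mol. With the class known, 14.9 kcal/mol less 15.5 kcal/mol comes to -0.6 kcal/mol, which leaves 0.5 kcal/mol to the computed -0.1 kcal/mol, inside the class's margin of 1.6 kcal/mol; the nearer estimate is the coarser one. Oxidised sulfur needs a larger basis than def2-SVP. This step's electronic reaction energy is better taken from ωB97M-V/def2-TZVP, which on the same geometries gives +21.5 kcal/mol. In free energy that makes +6.5 kcal/mol, which is uphill, not downhill.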